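`Cl/[CH:8]=[CH:3]\[CH:6]=[CH2:9].O=C(C(F)(F)F)[CH:7]=[CH2:5]`

Two new bonds have to be made: C9-C7 forms and C8-C5 forms, joining the two ends of the diene `[CH2:9]=[CH:6]/[CH:3]=[CH:8]\Cl` to the two alkene carbons of the enone `[CH2:5]=[CH:7]C(=O)C(F)(F)F`. Within the diene, C9-C6 drops to a single bond and C3-C8 drops to a single bond, while C6-C3 rises to a double bond. In the enone, C7-C5 drops to a single bond. The product `O=C([C@H:7]1[CH2:9][CH:6]=[CH:3][C@H:8](Cl)[CH2:5]1)C(F)(F)F` is a cyclohexene that carries chlorine on C8 and the trifluoroacetyl group on C7. At the saddle point the reacting atoms form a ring of six atoms, with the diene s-cis and the approach endo. How high does this one saddle point lie, and how does the answer depend on the kind of energy and on the place from which the count starts? A convention comes before any figure: what follows is electronic energy at ωB97M-V/def2-TZVP on geometries from B3LYP-D3(BJ)/def2-SVP in the gas phase wherever nothing else is named, with each barrier counted from the separated molecules. For the bare climb the calculation finds a barrier in electronic energy above the separated molecules at ωB97M-V/def2-TZVP//B3LYP-D3(BJ)/def2-SVP in the gas phase that comes to 18.5 kcal/mol. The vibrational ground state is brought in next, and the result is a barrier in electronic energy with zero-point energy above the separated molecules at ωB97M-V/def2-TZVP//B3LYP-D3(BJ)/def2-SVP in the gas phase that comes to 20.4 kcal/mol. The enthalpy of activation is the difference in heat content between the transition state and its reference at the chosen temperature, thermal energy of motion included. Here the computed value is a barrier in enthalpy above the separated molecules at ωB97M-V/def2-TZVP//B3LYP-D3(BJ)/def2-SVP in the gas phase that comes to 19.5 kcal/mol. What does the step to free energy do? At the level of the geometries, going from electronic energy to free energy (harmonic, 1 atm) at B3LYP-D3(BJ)/def2-SVP in the gas phase raises the barrier, counted from the separated molecules, by 15.9 kcal/mol. The harmonic treatment leads to a barrier in free energy (harmonic, 1 atm) above the separated molecules at ωB97M-V/def2-TZVP//B3LYP-D3(BJ)/def2-SVP in the gas phase that comes to 34.4 kcal/mol. With the low modes handled differently, the same saddle point shows a barrier in free energy (low modes after Grimme, 1 atm) above the separated molecules at ωB97M-V/def2-TZVP//B3LYP-D3(BJ)/def2-SVP in the gas phase that comes to 34.9 kcal/mol. A change of standard state then yields a barrier in free energy (low modes after Grimme, 1 M) above the separated molecules at ωB97M-V/def2-TZVP//B3LYP-D3(BJ)/def2-SVP in the gas phase that comes to 33.0 kcal/mol. The remaining question is the starting point of the count. The two partners form a complex on their way to the saddle point, and this complex is a zero of its own. Counted from it, the optimised structures give a barrier in electronic energy above the complex of the two partners at ωB97M-V/def2-TZVP//B3LYP-D3(BJ)/def2-SVP in the gas phase that comes to 20.0 kcal/mol. In free energy this zero gives a barrier in free energy (low modes after Grimme, 1 atm) above the complex of the two partners at ωB97M-V/def2-TZVP//B3LYP-D3(BJ)/def2-SVP in the gas phase that comes to 23.0 kcal/mol. How far apart do the two zeros lie at the level of the geometries themselves? There, counted from the complex of the two partners the barrier in electronic energy at B3LYP-D3(BJ)/def2-SVP in the gas phase is 4.6 kcal/mol higher than counted from the separated molecules. The depth of the complex is no sharp number here: in a double-zeta basis close partners borrow each other's basis functions, and that lowers both the complex and the transition state by a few kcal/mol against the separated molecules.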